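A: Start from what is drawn. The reactant is `FC(F)(F)O[C@@H:2]([C:8]#[CH:3])[O:1][CH:4]=[CH2:5]`. C2 carries four different things: a hydrogen, the trifluoromethoxy group, the alkyne carbon C8 and the ether oxygen O1. On the other side of O1 sits the vinyl group, C4 and C5.

B: And the alkyne ends in C3, which bears only a hydrogen. What has to change to reach `FC(F)(F)O[CH:2]=[C:8]=[CH:3][CH2:5][CH:4]=[O:1]`?

A: C5-C3 forms and O1-C2 breaks. The other four bonds of the chain shift with them. C4-O1 rises to a double bond and C2-C8 rises to a double bond. C5-C4 drops to a single bond. The triple bond of the alkyne ends as one of the two double bonds of an allene, and the vinyl ether ends as an aldehyde.

B: Six reacting atoms, then, closed into a ring of six at the transition state. What would one say from the structures alone?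

A: A forecaster expected a single cyclic transition state with no intermediate, so that the path would run in one stage. The forecaster reasoned that the oxygen of the trifluoromethoxy group could feed lone-pair density to C2 as its bond to O1 stretches. It reasoned that the fluorines would weaken this donation, but that O1-C2 should still change before C5-C3.

B: And the height, and the place of the saddle point?

A: The forecaster thought that the same support for charge separation should bring the barrier below that of an unsubstituted parent ether. It expected the transition state to be central, since a breaking bond further along would be balanced by a forming bond only partly made.

B: Now the path itself. State the conventions before anything else.

A: For the energies, barriers are counted from the minimum at the reactant end of the path; unless something else is named they are given in electronic energy, in the gas phase, at B3LYP-D3(BJ)/def2-SVP. For the bonds, bond orders are Wiberg bond orders in the IAO basis.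

B: Take a point on the reactant side of the climb and look at the two ends, C5 against C3 and O1 against C2.

A: 23% into the stretch of the path in which the bonds change, the electronic energy at B3LYP-D3(BJ)/def2-SVP in the gas phase stands at 20.8 kcal/mol above the minimum at the reactant end of the path; C5-C3 is 2.33 Å long (bond order 0.15), O1-C2 is 1.53 Å long (0.81).

B: Next I want the middle of the stretch, same two bonds.

A: 50% into that stretch the energy stands at 25.1 kcal/mol; C5-C3 is 2.05 Å long (bond order 0.48), O1-C2 is 1.80 Å long (0.44).

B: Where does the top of the profile lie between those?

A: The transition state comes at 43% of the stretch of the path in which the bonds change. On its position, the blind forecast that the transition state would be central holds: judged by how far the bond changes have come, the transition state is central.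

B: How high is it?

A: The climb to the saddle point comes out as a barrier of 25.9 kcal/mol in electronic energy above the minimum at the reactant end of the path at B3LYP-D3(BJ)/def2-SVP in the gas phase. A single-point energy on the same geometries yields a barrier of 30.4 kcal/mol in electronic energy above the minimum at the reactant end of the path at ωB97M-V/def2-TZVP//B3LYP-D3(BJ)/def2-SVP in the gas phase.

B: Set against the number named in advance?

A: The blind forecast of 27.0 kcal/mol for the barrier in electronic energy above the minimum at the reactant end of the path at B3LYP-D3(BJ)/def2-SVP in the gas phase was 1.1 kcal/mol too high, which counts as a hit.

B: Is there any pause along the way?

A: As to the shape of the path, the blind forecast that the path would run in one stage holds: along the path the bonds change in one stage.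

B: That leaves the sequence of the two sigma bonds. Where does each pass its midpoint?

A: O1-C2 reaches half of its change at 47% of the stretch of the path in which the bonds change, and C5-C3 reaches half of its change at 51% of that stretch.

B: And the call on the sequence?

A: The blind forecast that O1-C2 would change before C5-C3 along the path stays open: the calculation does not settle it.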